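How far along its path does the saddle point of this step lie, `C[C:9](Cl)=[C:5]=O.CCC[CH:3]=[O:1]>>CCC[C@@H:3]1[C@@:9](C)(Cl)[C:5](=O)[O:1]1`, and does the step go with the others of its class?

Two bonds have to be made, C9-C3 and C5-O1, and two double bonds give way to single ones: C9-C5 drops to a single bond, and C3-O1 drops to a single bond. The step drawn here, read from left to right, is a [2+2] cycloaddition of a ketene with a carbonyl compound to a beta-lactone.

Take the partners one at a time. The ketene `C[C:9](Cl)=[C:5]=O` has three heavy atoms in a row joined by double bonds: C9, C5 and the oxygen on C5. C5 carries nothing beyond its two double bonds, one to C9 and one to that oxygen. C9 is the substituted end of the ketene: it bears a methyl group and a chlorine atom, and it has no hydrogen.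

The aldehyde `CCC[CH:3]=[O:1]` is butanal. Its carbonyl carbon C3 bears one hydrogen and a straight propyl chain, and its carbonyl oxygen O1 bears no group at all. Four atoms carry the whole change, then: C9 and C5 from the ketene, C3 and O1 from the aldehyde. Each partner brings two neighbouring atoms, and the substituted end of the ketene meets the carbonyl carbon of the aldehyde, while the central ketene carbon meets the aldehyde oxygen.

Now walk round the product `CCC[C@H:3]1[O:1][C:5](=O)[C@:9]1(C)Cl`. O1 is bonded to C3 and to C5, C3 is bonded to C9, and C9 is bonded to C5. The product therefore has a four-membered ring, made of one oxygen and three carbons. C5 still holds the oxygen it brought from the ketene, now as a carbonyl group, and O1 stands beside it in the ring, which gives the cyclic ester. C9 now has four partners and no hydrogen: the methyl group, the chlorine atom, C3 and C5. C3 has the hydrogen, the propyl chain, O1 and C9. The new bond C9-C3 thus joins the ring carbon with the methyl group and the chlorine atom to the ring carbon with the propyl chain, and both of these carbons are drawn as stereocentres.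

How far a bond has come means the share that it has made of its change in Wiberg bond order between the path's two ends; energies are electronic, at B3LYP-D3(BJ)/def2-SVP, in the gas phase, counted from the complex of the two partners. The barrier comes to 22.5 kcal/mol, the reaction energy to -31.8 kcal/mol. The saddle point in numbers: C9-C3 2.53 Å (bond order 0.23) and C5-O1 1.67 Å (bond order 0.54). On the mean the two forming bonds have come 37% of their way at the saddle point; the 342 steps of its class computed alike show a median of 34%, eight of ten between 29% and 41%: this step lies inside that span. Of these steps the half with a reaction energy of -30.7 kcal/mol or under has its saddle points at a median of 32%, the other half at 36%: in this class the two halves do not part clearly; this step is of the more downhill half. Three classes, computed alike and ordered by their median reaction energies, each with that median and, behind it, the median of how far the bonds have come at its saddle points: 123 steps of the kind a 1,3-dipolar cycloaddition of an azomethine ylide to an alkyne: -67.2 kcal/mol, 21%; this step's own class, 342 steps: -30.7 kcal/mol, 34%; 46 steps of the kind a 1,3-shift of a silyl group from nitrogen to oxygen: +9.2 kcal/mol, 51%.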